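`[NH:3]=[CH2:1].N[CH:6]([OH:7])[NH2:4]`

Two bonds have to be made, C1-H4 and N3-O7, and two have to be broken, H4-N4 and O7-C6. The partners are the imine `[NH:3]=[CH2:1]` and the diamino alcohol `N[CH:6]([OH:7])[NH2:4]`. In the second of these, C6 carries the hydroxyl oxygen O7 and the amino nitrogen N4, and N4 carries H4. The products are `[CH3:1][NH:3][OH:7]` and `[H]/[N:4]=[CH:6]\N`. The hydroxyl group is handed from C6 to N3, and H4 is handed from N4 to C1. In the drawn structures C1-N3 drops to a single bond, while C6-N4 rises to a double bond. The six reacting atoms C1, N3, O7, C6, N4 and H4 form a ring of six atoms at the transition state.

The drawings leave three matters open. Where on the path does the transition state lie? Do the four bonds change as one set, or does one of them go its own way? How high is the barrier?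

Two conventions are needed for what comes next. On energies, unless something else is named, an energy here is an electronic energy at B3LYP-D3(BJ)/def2-SVP in the gas phase, and a barrier is counted from the complex of the two partners. On bonding, the bond orders are of Wiberg's kind, in the IAO basis.

The path is followed from the reactant end. The thing to look at there is the pair of contacts across the ring, from H4 to C1 and from O7 to N3, set against the two bonds that the diamino alcohol still holds. In the computed path, 3% into the stretch of the path in which the bonds change, the electronic energy at B3LYP-D3(BJ)/def2-SVP in the gas phase stands at 29.4 kcal/mol above the complex of the two partners; C1-H4 is 2.06 Å long (bond order 0.02), N3-O7 is 2.38 Å long (0.05), H4-N4 is 1.01 Å long (0.89), O7-C6 is 1.78 Å long (0.68).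

The next place to look is the top of the profile, with the same four bonds in view and with attention to what remains between O7 and C6. As to its position, the transition state lies at 53% of the stretch of the path in which the bonds change. At that place, 53% into the stretch of the path in which the bonds change, the electronic energy at B3LYP-D3(BJ)/def2-SVP in the gas phase stands at 74.2 kcal/mol above the complex of the two partners; C1-H4 is 1.44 Å long (bond order 0.38), N3-O7 is 1.90 Å long (0.55), H4-N4 is 1.25 Å long (0.49), O7-C6 is 2.34 Å long (0.12).

The question of sequence can be settled for some pairs of bonds only, and the discussion is limited to those. For the transfer of the hydrogen atom against the departure of the hydroxyl group, the calculation finds that along the path C1-H4 lags behind O7-C6. For the bond that gives up the hydrogen atom, along the path H4-N4 lags behind O7-C6. The midpoint of the departing bond is located as well: O7-C6 is half changed at 27% of the stretch of the path in which the bonds change. With respect to the saddle point itself, O7-C6 is further along than N3-O7 at the transition state.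

What remains is the height. The optimised saddle point corresponds to a barrier in electronic energy above the complex of the two partners at B3LYP-D3(BJ)/def2-SVP in the gas phase that comes to 74.2 kcal/mol. A single-point treatment on the same geometries yields a barrier in electronic energy above the complex of the two partners at ωB97M-V/def2-TZVP//B3LYP-D3(BJ)/def2-SVP in the gas phase that comes to 83.5 kcal/mol.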